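Student: If a paper quotes a barrier for this ring closure, how does the number move when the level of theory changes?

Tutor: Let us begin with the molecule as it is drawn, `C/[N:9]=[C:3](/C)[C:7](C)=[C:1]=N`. N9 is an imine nitrogen that carries a methyl group and is doubly bonded to C3. C3 bears a methyl group and is joined to C7, which also bears a methyl group. C7 is doubly bonded to C1, and C1 is in turn doubly bonded to a terminal nitrogen that carries one hydrogen. The chain N9, C3, C7, C1 thus has N9 at one end and C1 at the other.

Now the product, `[H]/N=[C:1]1\[N:9](C)[C:3](C)=[C:7]1C`. The bond N9-C1 forms. C7-C1 drops to a single bond, C3-C7 rises to a double bond, and C3-N9 drops to a single bond. The terminal nitrogen keeps its double bond to C1 and its hydrogen, and all three methyl groups stay where they were. At the saddle point the reacting atoms form a ring of four atoms.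

The saddle point and the minima on both sides of it were optimised at B3LYP-D3(BJ)/def2-SVP, and the other levels are single points on those geometries. A convention is needed before any energy appears: unless something else is named, an energy here is an electronic energy at B3LYP-D3(BJ)/def2-SVP in the gas phase, and a barrier is counted from the minimum at the reactant end of the path.

Three questions are open. What does the dispersion term do to the barrier? What does each of the two other levels do to it? And how high is the barrier at each level?

On the dispersion term, the calculation gives a plain answer: at B3LYP-D3(BJ)/def2-SVP, in electronic energy, the D3(BJ) dispersion term moves the barrier, counted from the minimum at the reactant end of the path, by 0.3 kcal/mol, which counts as about the same.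

Next comes the change of level, one level at a time. According to the calculation, going from B3LYP-D3(BJ)/def2-SVP to M06-2X/def2-TZVP//B3LYP-D3(BJ)/def2-SVP, in electronic energy in the gas phase, raises the barrier, counted from the minimum at the reactant end of the path, by 4.3 kcal/mol.

For the remaining level the calculation finds that going from B3LYP-D3(BJ)/def2-SVP to ωB97M-V/def2-TZVP//B3LYP-D3(BJ)/def2-SVP, in electronic energy in the gas phase, raises the barrier, counted from the minimum at the reactant end of the path, by 2.2 kcal/mol.

That leaves the barriers themselves. The calculation gives them side by side: on the geometries optimised at B3LYP-D3(BJ)/def2-SVP, the saddle point's and those of the minima on both sides, the barrier in electronic energy above the minimum at the reactant end of the path in the gas phase comes to 35.9 kcal/mol at B3LYP-D3(BJ)/def2-SVP, 35.6 kcal/mol at B3LYP/def2-SVP, 40.2 kcal/mol at M06-2X/def2-TZVP and 38.1 kcal/mol at ωB97M-V/def2-TZVP.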